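The bonds to be made and broken stand in the drawn reaction `[N-:2]=[N+:5]=[O:8].O=C(Oc1ccccc1)[CH:1]=[CH2:7]>>O=C(Oc1ccccc1)[C@@H:1]1[O:8][N:5]=[N:2][CH2:7]1`. The step drawn here, read from left to right, is a 1,3-dipolar cycloaddition of nitrous oxide to an alkene. Two bonds form: O8-C1 and N2-C7. O8-N5 drops to a single bond, and C1-C7 drops to a single bond. No pair of atoms bonded on the left stands apart on the right. Nitrous oxide is drawn as an open chain of three atoms, N2, N5 and O8, with a formal positive charge on the central N5 and a formal negative charge on the terminal N2. O8, at the other end, carries no formal charge. The alkene is the phenyl ester of acrylic acid. C1 carries one hydrogen and the ester carbonyl carbon, whose single-bonded oxygen bears the phenyl ring, and C7 is the methylene end. The right-hand side is a single molecule with no formal charges, built on a five-membered ring of one oxygen, two nitrogens and two carbons. Its atoms run O8, N5, N2, C7, C1 in ring order, with a double bond between N5 and N2. C1 is a stereocentre of the drawn product, bonded to O8, C7, the ester carbonyl carbon and one hydrogen. The comparison is of electronic energies in the gas phase; each reaction energy is taken between the separate, relaxed molecules of the two sides; only the level of the energy changes: the geometries are those of B3LYP-D3(BJ)/def2-SVP. This step's reaction energy is -6.9 kcal/mol at M06-2X/def2-TZVP and -9.1 kcal/mol at ωB97M-V/def2-TZVP: a shift of -2.2 kcal/mol. Among the 152 steps counted for this class, the median shift is -2.5 kcal/mol and eight of ten fall between -3.0 kcal/mol and -1.8 kcal/mol; among those counted, this step lies inside that span. As to a further step of the class, the class's rule gives its reaction energy at ωB97M-V/def2-TZVP as the one at M06-2X/def2-TZVP less 2.5 kcal/mol, allowing 0.7 kcal/mol (how far the span above reaches from its median); that margin is on the change of level alone. On this step: -6.9 kcal/mol less 2.5 kcal/mol gives -9.4 kcal/mol; the value computed at ωB97M-V/def2-TZVP is -9.1 kcal/mol, a gap of 0.3 kcal/mol, inside the margin.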